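`CO[B:6](OC)[CH2:2]/[CH:3]=[CH:9]/Cl.c1csc([CH:7]=[O:5])c1`

The ring of reacting atoms at the saddle point is a chair of six atoms, B6, C2, C3, C9, C7 and O5, and the reaction drawn across it is `CO[B:6](OC)[CH2:2]/[CH:3]=[CH:9]/Cl.c1csc([CH:7]=[O:5])c1>>CO[B:6](OC)[O:5][C@H:7](c1cccs1)[C@H:9](Cl)[CH:3]=[CH2:2]`. The step drawn here, read from left to right, is an allylboration of an aldehyde. The boronate `CO[B:6]([CH2:2]/[CH:3]=[CH:9]/Cl)OC` has boron B6 bearing two methoxy groups and the methylene carbon C2. C2 is joined to C3, C3 is double-bonded to C9, and C9 bears one hydrogen and a chlorine atom. Chlorine and C2 stand trans across that double bond. The aldehyde `[O:5]=[CH:7]c1cccs1` has its carbon C7 on the thiophene ring, at a ring carbon next to sulfur; C7 bears one hydrogen and is double-bonded to O5. Two bonds form: C9-C7 joins the chlorine-bearing carbon to the aldehyde carbon, and B6-O5 joins boron to the aldehyde oxygen. One bond breaks: C2-B6, which parts boron from the methylene carbon. C3-C2 rises to a double bond, C9-C3 drops to a single bond, and O5-C7 drops to a single bond. In the product `[CH2:2]=[CH:3][C@@H:9](Cl)[C@H:7]([O:5][B:6](OC)OC)c1cccs1`, C2 is a terminal methylene end of a vinyl group on C9, C9 bears chlorine and the new link to C7, C7 bears the thiophene ring and O5, and B6 bears three oxygen atoms. One level throughout, B3LYP-D3(BJ)/def2-SVP, gas phase, geometries and harmonic frequencies included; in this class two molecules meet at the saddle point; each barrier is taken from the separated molecules. The energy that vibrations keep at absolute zero, the zero-point energy, differs between starting point and saddle point: that difference is added to the electronic barrier. A correction of +1.2 kcal/mol leads from this step's barrier of 2.6 kcal/mol in electronic energy to 3.8 kcal/mol with zero-point energy. 56 steps counted for the class: a median correction of +1.9 kcal/mol, four in five between +1.4 kcal/mol and +2.4 kcal/mol; this step's correction lies under that range. To estimate a further step of this class, add 1.9 kcal/mol to its electronic barrier and expect to be within 0.5 kcal/mol, as for at least four in five counted steps. Tried on this step: 2.6 kcal/mol and 1.9 kcal/mol add up to 4.5 kcal/mol; the calculation gives 3.8 kcal/mol: 0.7 kcal/mol off, outside the margin. This step's electronic barrier is better taken from ωB97M-V/def2-TZVP, which on the same geometries gives 11.3 kcal/mol.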